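The 2-furyl member: `C[C:9]#[N+:2][S-:6].C[C:5](C)=[CH:8]c1ccco1>>C[C:9]1=[N:2][S:6][C@@H:8](c2ccco2)[C:5]1(C)C`. The formyl member: `C[C:9]#[N+:2][S-:6].C[C:5](C)=[CH:8]C=O>>C[C:9]1=[N:2][S:6][C@H:8](C=O)[C:5]1(C)C`. As drawn, from left to right, either reaction is a 1,3-dipolar cycloaddition of a nitrile sulfide to an alkene.

The single change between the two structures is the group on C8: the 2-furyl member carries a furan ring, bonded through a ring carbon next to the ring oxygen, and the formyl member carries a formyl group, a carbon with one hydrogen and a double bond to oxygen. The nitrile sulfide is the same molecule in both reactions. Its C9 bears a methyl group and has a triple bond to N2, which carries a formal positive charge, and N2 is bonded to S6, which carries a formal negative charge. In each alkene, C5 bears two methyl groups and has a double bond to C8, which also bears one hydrogen. In both reactions two bonds form, C9-C5 and S6-C8, and no bond breaks outright. C5-C8 drops to a single bond, and C9-N2 is drawn as a double bond in the product. The changed group is bonded directly to C8, one end of the new bond S6-C8. Each product is a five-membered ring of one sulfur, one nitrogen and three carbons. In that ring, C5 retains both methyl groups, and C8 holds the changed group and is drawn as a stereocentre.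

No structure is optimised anew in the solvent model: the geometries are the gas-phase ones; the barriers are told in electronic energy, all of them at B3LYP-D3(BJ)/def2-SVP; no lower barrier is named where the two lie within 1.0 kcal/mol; for either member a barrier is the height above the separated molecules. The 2-furyl member's barrier stands at 8.4 kcal/mol and the formyl member's at 5.8 kcal/mol in the gas phase; between the two lies a gap of 2.6 kcal/mol, the formyl member being the lower. The barriers in a conductor-like polarizable continuum model of acetonitrile are 11.7 kcal/mol for the 2-furyl member and 9.5 kcal/mol for the formyl member: the two lie 2.2 kcal/mol apart, and the formyl member has the lower barrier. The barriers move by +3.3 kcal/mol for the 2-furyl member and by +3.7 kcal/mol for the formyl member between the gas phase and the conductor-like model of acetonitrile; the gap between the two, counted as the formyl member's barrier less the 2-furyl member's, changes from -2.6 kcal/mol to -2.2 kcal/mol, by 0.4 kcal/mol. Across 522 counted pairs of 364 reactions in this class, by size, the median move is 2.9 kcal/mol for a barrier and 0.6 kcal/mol for a gap, and eight gaps of ten move by 1.2 kcal/mol or less; among the 284 pairs with a called gap in the gas phase the order is the same in the conductor-like model of acetonitrile for 235, the other way round for 1 and too close to call for 48; this pair is among those counted. When a further pair of the class is taken up, the gap in the gas phase carries over to the conductor-like model of acetonitrile as it is, within 1.2 kcal/mol in eight cases of ten; against a gap's 0.6 kcal/mol, a barrier's own median move is 2.9 kcal/mol: twice as much or more; how true the continuum model is lies outside these numbers. This pair's gap moves by 0.4 kcal/mol, within the 1.2 kcal/mol that eight of ten keep; the formyl member has the lower barrier in the gas phase and in the conductor-like model of acetonitrile alike: the order holds.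

How often such an estimate holds was counted on some computed cases of the class; for further cases it may hold less often.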